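The bonds to make in `C=C[C:3]#[N+:2][O-:4].CO/[CH:5]=[CH:9]/C#N>>C=C[C:3]1=[N:2][O:4][C@@H:9](C#N)[C@@H:5]1OC` are C3-C5 and O4-C9. The step drawn here, read from left to right, is a 1,3-dipolar cycloaddition of a nitrile oxide to an alkene. On the left stands the nitrile oxide `C=C[C:3]#[N+:2][O-:4]`: C3 is triply bonded to N2, which carries the formal plus charge, and O4 on N2 carries the formal minus charge. C3 also bears a vinyl group. Its partner is the alkene `CO/[CH:5]=[CH:9]/C#N`, with the double bond between C5 and C9. C5 carries a methoxy group and one hydrogen, C9 a cyano group and one hydrogen, and the two groups are drawn trans across that double bond. New on the right are C3-C5, joining the nitrile carbon to the methoxy-bearing carbon, and O4-C9, joining the oxygen to the cyano-bearing carbon. No bond is lost outright: C5-C9 drops to a single bond, and C3-N2 goes from triple to double. The product `C=C[C:3]1=[N:2][O:4][C@@H:9](C#N)[C@@H:5]1OC` is an uncharged five-membered ring of C3, N2, O4, C9 and C5. C5 and C9 are now ring carbons with four different neighbours each, and the drawing gives each a definite configuration. A reaction energy is the difference between the separate, relaxed molecules of the two sides; the two levels differ in how the energy is computed, not in the structures: the geometries are those of B3LYP-D3(BJ)/def2-SVP; the energies are electronic, in the gas phase. At B3LYP-D3(BJ)/def2-SVP this step's reaction energy is -29.2 kcal/mol; at ωB97M-V/def2-TZVP it is -37.8 kcal/mol; that is a shift of -8.6 kcal/mol. For this class (1,539 counted steps), the median shift is -7.2 kcal/mol and eight of ten fall between -9.6 kcal/mol and -5.8 kcal/mol; among those counted, this step lies inside that span. With a further step of this class in hand, the class's rule gives that step's reaction energy at ωB97M-V/def2-TZVP as the one at B3LYP-D3(BJ)/def2-SVP less 7.2 kcal/mol, allowing 2.4 kcal/mol, as far as that span reaches from the median; such a margin covers the move from one level to the other and says nothing of the error left at the second. For this step the rule yields -29.2 kcal/mol less 7.2 kcal/mol, that is -36.4 kcal/mol, where ωB97M-V/def2-TZVP gives -37.8 kcal/mol; the two values lie 1.4 kcal/mol apart, inside the margin.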